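What sits on the reacting atoms as drawn? The reaction reads `Fc1cc(F)cc(/[CH:6]=[O+:8]/[BH3-:3])c1>>Fc1cc(F)cc([CH2:6][O:8][BH2:3])c1`.

The step drawn here, read from left to right, is a hydride shift from boron to carbon in the Lewis adduct of a borane and a carbonyl compound.

What stands at the carbon end? C6 is the carbonyl carbon. It bears one hydrogen, a benzene ring and O8, and the drawing joins it to O8 by a double bond. The ring has six carbon atoms and carries two fluorine atoms, each meta to the ring carbon that holds C6. Both positions ortho to that ring carbon carry hydrogen, as does the position between the two fluorine atoms.

What stands at the other end? O8 links C6 to B3, has no further neighbour and carries a formal positive charge. B3 carries a formal negative charge and has four neighbours: O8 and three hydrogens, one of which is H3.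

Does any other molecule take part? As drawn, none does: one molecule stands on each side of the arrow, and each is neutral overall.

Which bonds change? H3 starts on B3, and C6 lies two bonds from B3 through O8. The H3-C6 bond forms and the B3-H3 bond breaks. C6-O8 drops to a single bond. B3-O8 is drawn as a single bond in both structures.

What is new in the product? C6 is now a methylene carbon, bearing the former H3 and its original hydrogen. B3 has three neighbours, O8 and two hydrogens. O8 and B3 carry no formal charge. The ring and its two fluorine atoms are drawn alike on both sides.

On geometries from B3LYP-D3(BJ)/def2-SVP throughout: electronic energies in the gas phase, with barriers from the reactant at its lowest located minimum.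

At B3LYP-D3(BJ)/def2-SVP this step's barrier is 15.5 kcal/mol, at B3LYP-D3(BJ)/def2-TZVP 14.5 kcal/mol: a move by -1.0 kcal/mol. Eight of ten of the 120 steps of its class computed alike show a move between -1.4 kcal/mol and -0.3 kcal/mol, with a median of -0.8 kcal/mol: this step lies inside that span. What to allow for on a next step of this class computed alike: 0.6 kcal/mol around the barrier at B3LYP-D3(BJ)/def2-SVP with the class's median added, as in eight of ten or more of these steps. This step's own sum, 14.7 kcal/mol, misses its barrier at B3LYP-D3(BJ)/def2-TZVP by 0.2 kcal/mol: within the allowance; taken as it is, the barrier at B3LYP-D3(BJ)/def2-SVP misses that at B3LYP-D3(BJ)/def2-TZVP by 1.0 kcal/mol; this step is one of the 120 steps counted.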